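`CN(C)C(=O)[CH:1]=[N+:3]=[N-:6].COCC[C:7]#[CH:8]`

Start with the ring of five reacting atoms at the saddle point, C1, N3, N6, C8 and C7, and read it off the reaction as drawn: `CN(C)C(=O)[CH:1]=[N+:3]=[N-:6].COCC[C:7]#[CH:8]>>COCC[C:7]1=[CH:8][N:6]=[N:3][C@H:1]1C(=O)N(C)C`. The step drawn here, read from left to right, is a 1,3-dipolar cycloaddition of a diazo compound to an alkyne.

What can you see from the structures alone? On the left, C1 carries one hydrogen and the dimethylamide group, and it is joined through N3 to N6, the end of the diazo unit. The partner is a terminal alkyne: C8 bears its hydrogen, and C7 bears the chain that ends in the methoxy group. Which bonds must form? Two of them, C1-C7 and N6-C8. They join the two ends of the diazo unit to the two alkyne carbons, so a ring closes in the product. In that product, C1-N3 drops to a single bond, and C7-C8 is a double bond where the alkyne had a triple bond.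

Now to the calculation. The saddle point and the minima on both sides were optimised at B3LYP-D3(BJ)/def2-SVP, and every other level you meet here is a single point on those same structures. So what is open? How high is the barrier at each level, and what does each change of level do to it? And what of the reaction energy?

Energies are given in electronic energy at B3LYP-D3(BJ)/def2-SVP in the gas phase and a barrier is counted from the separated molecules, unless something else is named.

Take the levels one functional after another, with B3LYP/6-31G(d) as the opening case. What does that change do to the barrier? In electronic energy in the gas phase, the change from B3LYP-D3(BJ)/def2-SVP to B3LYP/6-31G(d)//B3LYP-D3(BJ)/def2-SVP raises the barrier, counted from the separated molecules, by 8.2 kcal/mol. Now a new functional on the basis set of the geometry's own level: what happens with PBE0-D3(BJ)/def2-SVP? In electronic energy in the gas phase, the change from B3LYP-D3(BJ)/def2-SVP to PBE0-D3(BJ)/def2-SVP//B3LYP-D3(BJ)/def2-SVP moves the barrier, counted from the separated molecules, by 0.1 kcal/mol: the two values count as about the same. And the remaining level, ωB97M-V/def2-TZVP, with its own functional and its own basis set? In electronic energy in the gas phase, the change from B3LYP-D3(BJ)/def2-SVP to ωB97M-V/def2-TZVP//B3LYP-D3(BJ)/def2-SVP raises the barrier, counted from the separated molecules, by 5.8 kcal/mol.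

You have the shifts, so turn to the barriers themselves, in the same order. Level after level on the same structures (the saddle point and the minima on both sides, from B3LYP-D3(BJ)/def2-SVP), the barrier in electronic energy above the separated molecules in the gas phase reads 15.7 kcal/mol at B3LYP-D3(BJ)/def2-SVP, 23.9 kcal/mol at B3LYP/6-31G(d), 15.6 kcal/mol at PBE0-D3(BJ)/def2-SVP and 21.5 kcal/mol at ωB97M-V/def2-TZVP.

What about the energy of the whole step, from the molecules on the left to the product on the right? Keep the same order once more. You start with a reaction energy of -53.1 kcal/mol at B3LYP-D3(BJ)/def2-SVP in the gas phase, in electronic energy, between the separate, relaxed molecules of the two sides. Next comes a reaction energy of -47.8 kcal/mol at B3LYP/6-31G(d)//B3LYP-D3(BJ)/def2-SVP in the gas phase, in electronic energy, between the separate, relaxed molecules of the two sides. Then you meet a reaction energy of -61.3 kcal/mol at PBE0-D3(BJ)/def2-SVP//B3LYP-D3(BJ)/def2-SVP in the gas phase, in electronic energy, between the separate, relaxed molecules of the two sides. The series closes with a reaction energy of -52.3 kcal/mol at ωB97M-V/def2-TZVP//B3LYP-D3(BJ)/def2-SVP in the gas phase, in electronic energy, between the separate, relaxed molecules of the two sides.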